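`[RhH2+:3]<-1<-2(<-[OH:6]C)(<-[P:8](c3ccccc3[P:4]2(C)C)(C)C)<-[CH:7](c2n(c([nH]c(=O)c2)=O)[C@@H]2[C@@H]([C@@H]([C@@H](CO)O2)O)[OH:1])=[CH2:5]1>>[RhH+:3]<-1([C@@H:7](c2n([C@@H]3[C@@H]([C@H](O)[C@@H](CO)O3)[OH:1])c([nH]c(=O)c2)=O)[CH3:5])(<-[OH:6]C)<-[P:8](C)(c2ccccc2[P:4]1(C)C)C`

Start at the sugar, a five-membered ring holding one oxygen, with its hydroxymethyl arm at the far end. O1 is the hydroxyl on the carbon beside the one that carries the nitrogen of the six-membered ring. That ring has two carbonyls, and the carbon next to the same nitrogen bears the vinyl group, C7 and C5, which leads us to Rh3. What happens here is a hydride shift from a cationic rhodium dihydride to the end carbon of a bound alkene. The ligands of Rh3 at the start include bis(dimethylphosphino)benzene and methanol. P4 and P8 each carry two methyl groups and close a five-membered ring through Rh3. The source of the energies and geometries is the neural network potential OrbMol v2. One hydrogen on Rh3 stays put across the drawing, and H3 is the one that travels. C5-H3 forms while Rh3-H3 and Rh3-C5 turn into an agostic contact. This is one step of the cycle, from a complex taken as already formed. The complex is a singly charged cation, computed without a counterion. One arrangement of the ligands was computed.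

Three things are worth asking before the numbers. Must the alkene turn before H3 can reach C5? What holds H3 once it sits on C5? Does the methanol keep its contact with the sugar?

The alkene starts lined up with the bond from Rh3 to H3, so no turn is in the barrier. Follow the moving hydrogen first. Rh3-H3 runs from 1.57 Å at the outset to 1.61 Å at the top and to 1.79 Å at the finish. The angle Rh3-H3-C5 moves from 74° at the outset to about 90° at the top and to 98° at the finish. Now the carbon it leaves for. Rh3-C5 runs from 2.24 Å through 2.23 Å at the top to 2.30 Å. C7-C5 goes from 1.38 Å through 1.42 Å at the top to 1.48 Å. C5-H3 is 1.21 Å at the finish. At the end H3 and C5 are held by Rh3 in an agostic contact, which the drawing omits. No length is given for C5-H3 in the transition state, where the method is less certain. Around this, the other contacts on the metal adjust. Rh3-C7 is 2.21 Å at the top and 2.11 Å at the finish. Rh3-P8 runs from 2.38 Å at the outset to 2.34 Å at the top and to 2.25 Å at the finish. Rh3-P4 measures 2.27 Å at the top, against 2.24 Å at the outset and 2.31 Å at the finish. H6···O1 stays at 1.7 Å throughout.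

On to the energies. OrbMol v2 aims to copy ωB97M-V/def2-TZVPD, and a small network trained at this level on similar steps corrected the electronic energies. Electronic energies hold no zero-point energy, while a hydrogen moves in this step. The measure is gas-phase electronic energy, from the starting form. The step crosses a 2.4 kcal/mol barrier. One starting conformer stands behind the barrier. The step ends 1.8 kcal/mol below its start. From that end form, the climb is a barrier of 4.2 kcal/mol for the way back. In one direction, forward or back, the barrier lies near the method's error.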